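What is "the barrier" of this step, when one saddle point can be quoted as several numbers?

Let us take it patiently and begin with what is drawn: `COC(=O)C[N+:3](=[CH2:5])[O-:9].CC[C:4]#[CH:6]>>CC[C:4]1=[CH:6][CH2:5][N:3](CC(=O)OC)[O:9]1`. C5 is a methylene end on N3, and N3 also bears O9 and a methylene that carries the ester group. C4 bears the ethyl group, and C6 bears a single hydrogen. C5-C6 and O9-C4 form, a ring of five atoms closes, and C5-N3 drops to a single bond.

The step drawn here, read from left to right, is a 1,3-dipolar cycloaddition of a nitrone to an alkyne.

Before you see any energy, consider what the forecaster made of these structures. The forecaster reasoned that a triple bond would resist distortion, and that this would push the barrier up. The ethyl group should raise it slightly, while the ester group should change the electronics only mildly. The forecaster also reasoned that turning the triple bond and the nitrone pi system into two new single bonds and a ring double bond would be strongly exothermic.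

Now we need a convention: unless the sentence names something else, read every energy as electronic energy at ωB97M-V/def2-TZVP on geometries from B3LYP-D3(BJ)/def2-SVP in the gas phase and every barrier as measured from the separated molecules. The calculation gives a 10.2 kcal/mol barrier above the separated molecules, in electronic energy at ωB97M-V/def2-TZVP//B3LYP-D3(BJ)/def2-SVP in the gas phase. The blind forecast of 18.0 kcal/mol for the barrier in electronic energy above the separated molecules at ωB97M-V/def2-TZVP//B3LYP-D3(BJ)/def2-SVP in the gas phase lies 7.8 kcal/mol over the calculated value.

That is the bare electronic energy, so let us walk along the other kinds. With zero-point energy counted, the same saddle point has an 11.4 kcal/mol barrier above the separated molecules, in electronic energy with zero-point energy at ωB97M-V/def2-TZVP//B3LYP-D3(BJ)/def2-SVP in the gas phase. Enthalpy is the next kind, with a 10.8 kcal/mol barrier above the separated molecules, in enthalpy at ωB97M-V/def2-TZVP//B3LYP-D3(BJ)/def2-SVP in the gas phase. Then comes a 24.5 kcal/mol barrier above the separated molecules, in free energy (harmonic, 1 atm) at ωB97M-V/def2-TZVP//B3LYP-D3(BJ)/def2-SVP in the gas phase. Changing the treatment of the low modes leaves a 24.8 kcal/mol barrier above the separated molecules, in free energy (low modes after Grimme, 1 atm) at ωB97M-V/def2-TZVP//B3LYP-D3(BJ)/def2-SVP in the gas phase.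

One choice remains, the standard state. For a dissolved species, the standard state is the reference concentration at which every molecule is counted when a free energy is quoted, and its unit is the molar one. On that footing the harmonic treatment shows a 22.6 kcal/mol barrier above the separated molecules, in free energy (harmonic, 1 M) at ωB97M-V/def2-TZVP//B3LYP-D3(BJ)/def2-SVP in the gas phase. The low-mode treatment shows a 22.9 kcal/mol barrier above the separated molecules, in free energy (low modes after Grimme, 1 M) at ωB97M-V/def2-TZVP//B3LYP-D3(BJ)/def2-SVP in the gas phase.

So where does the step lead? The geometry level itself shows a reaction energy of -47.9 kcal/mol between the minima at the two ends of the path, in electronic energy at B3LYP-D3(BJ)/def2-SVP in the gas phase. The same two ends carry a reaction energy of -50.2 kcal/mol between the minima at the two ends of the path, in electronic energy at ωB97M-V/def2-TZVP//B3LYP-D3(BJ)/def2-SVP in the gas phase. The separated partners show a reaction energy of -55.4 kcal/mol between the separate, relaxed molecules of the two sides, in electronic energy at ωB97M-V/def2-TZVP//B3LYP-D3(BJ)/def2-SVP in the gas phase. The blind forecast of -40.0 kcal/mol for the reaction energy in electronic energy between the separate, relaxed molecules of the two sides at ωB97M-V/def2-TZVP//B3LYP-D3(BJ)/def2-SVP in the gas phase lies 15.4 kcal/mol over the calculated value.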